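The bonds to be made in `Cl[C:3]#[N+:1][O-:6].COC(=O)[C:5]#[C:7]c1ccccc1>>COC(=O)[c:5]1[o:6][n:1][c:3](Cl)[c:7]1-c1ccccc1` are C3-C7 and O6-C5, and none is drawn as broken. The step drawn here, read from left to right, is a 1,3-dipolar cycloaddition of a nitrile oxide to an alkyne. The nitrile oxide `[O-:6][N+:1]#[C:3]Cl` is a three-atom chain of C3, N1 and O6, with a chlorine atom on C3, a triple bond C3-N1, a formal positive charge on N1 and a formal negative charge on O6. The alkyne `COC(=O)[C:5]#[C:7]c1ccccc1` holds its triple bond C7-C5 between two substituted carbons: C5 carries the methyl ester group and C7 carries the phenyl ring. The drawing pairs the ends of the two molecules: O6 bonds to the ester-bearing C5, and C3 bonds to the phenyl-bearing C7. At the saddle point the reacting atoms form a ring of five atoms. The product `COC(=O)[c:5]1[o:6][n:1][c:3](Cl)[c:7]1-c1ccccc1` is an uncharged isoxazole, whose new ring runs through O6, N1, C3, C7 and C5. In that ring C3-N1 is drawn as a double bond and C7-C5 as a double bond, with O6 now joined to both N1 and C5. C3 bears chlorine beside N1, C7 bears phenyl between C3 and C5, and C5 bears the ester group beside O6. Geometries from B3LYP-D3(BJ)/def2-SVP; on them electronic energies in the gas phase, barriers from the separated molecules. -8.0 kcal/mol: by so much this step's barrier moves from B3LYP/def2-SVP, 14.7 kcal/mol, to B3LYP-D3(BJ)/def2-SVP, 6.7 kcal/mol. In its class, 138 steps computed alike, the same change comes to -6.9 kcal/mol in the median and to between -8.5 kcal/mol and -5.2 kcal/mol in eight of ten: this step lies inside that span. Take the barrier at B3LYP/def2-SVP of a next step computed alike and add the median of its class; the barrier at B3LYP-D3(BJ)/def2-SVP should lie within 1.7 kcal/mol of that: eight of ten or more of the counted steps lay inside. With nothing added this step's barriers at B3LYP/def2-SVP and at B3LYP-D3(BJ)/def2-SVP lie 8.0 kcal/mol apart; with the median added the sum reads 7.8 kcal/mol and misses by 1.1 kcal/mol: within the allowance. This step is one of the 138 steps counted.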